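`CCOC(=O)[C@H:5]1[CH:7]=[N:3][CH2:9]1>>CCOC(=O)/[CH:5]=[CH:7]\[N:3]=[CH2:9]`

`CC[C@H:5]1[CH:7]=[N:3][CH2:9]1>>CC/[CH:5]=[CH:7]\[N:3]=[CH2:9]`

The pair shown is made of two reactions of a single class: each time, from left to right as drawn, a four-electron ring opening of a 1-azetine.

The single change between the two reactions is the group on C5: an ethoxycarbonyl group in the ethoxycarbonyl member, an ethyl group in the ethyl member. The left-hand side of each reaction is a four-membered ring holding one nitrogen atom. Its ring atoms run C5, C7, N3, C9, and C7-N3 is drawn as a double bond. The right-hand side of each reaction is an open chain of the same four atoms, with C5 and C9 at its two ends. The C5-C9 bond breaks. C5-C7 rises to a double bond, N3-C9 rises to a double bond, and C7-N3 drops to a single bond. On both sides the changed group is bonded directly to C5, an atom whose bonds change: a ring atom on the left-hand side, a chain end on the right-hand side.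

A difference of 1.0 kcal/mol or less is too close to call; above that, the lower reaction energy is the more negative or less positive one; neither kind of energy has structures of its own: structures and harmonic frequencies are those of B3LYP-D3(BJ)/def2-SVP; either member's reaction energy is a difference between the reactant and the product, each at its lowest located minimum: right-hand side less left-hand side; the four reaction energies are computed at B3LYP-D3(BJ)/def2-SVP for the gas phase; free energy is meant at 298.15 K, with each molecule as an ideal gas at 1 atm.

The reaction energies in electronic energy are -10.1 kcal/mol (the ethoxycarbonyl member) and -10.0 kcal/mol (the ethyl member): a difference of 0.1 kcal/mol, too close to call.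

In free energy the reaction energy of the ethoxycarbonyl member is -10.7 kcal/mol and that of the ethyl member -11.9 kcal/mol: the ethyl member is lower in reaction energy by 1.2 kcal/mol.

Run the ethyl member's reaction forwards and the ethoxycarbonyl member's backwards, on paper: the energy of that exchange is the ethyl member's reaction energy less the ethoxycarbonyl member's.

The shifts from electronic energy to free energy are -0.6 kcal/mol (the ethoxycarbonyl member) and -1.9 kcal/mol (the ethyl member): the difference goes from +0.1 kcal/mol to -1.2 kcal/mol, a change of 1.3 kcal/mol.

Within the class (313 counted pairs from 264 reactions), 0.4 kcal/mol is the median size of a difference's change, 1.5 kcal/mol that of a reaction energy's shift; in eight pairs out of ten the change is 1.0 kcal/mol or less; ranking is possible in electronic energy for 232 pairs: in free energy the ranking comes out the same in 198, opposite in none, too close to call in 34; this pair is one of the pairs counted for the class.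

If a pair is a new one of this class, the difference in free energy can be put equal to the one in electronic energy, a rule that is off by 1.0 kcal/mol or less eight times out of ten; the ranking is kept in 198 of 232 ranked pairs; for a single reaction energy the median shift is 1.5 kcal/mol: at least twice a difference's 0.4 kcal/mol; agreement between the two settings is counted; the accuracy of the harmonic treatment is a separate matter.

This pair: a change of 1.3 kcal/mol in the difference, outside the 1.0 kcal/mol that covers eight pairs in ten; the call is too close in electronic energy; in free energy the lower reaction energy belongs to the ethyl member.

How often such an estimate holds was counted on some computed cases of the class; for further cases it may hold less often.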